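`CC(C)(C)[C@@H:4]1[O:6][C:8](=O)[C:3]1(C)C`

Before any numbers, look at what hangs on the ring. C4 carries a tert-butyl group and one hydrogen, and it is the only stereocentre in the drawing. C3, right next to it, carries two methyl groups and no hydrogen at all. C8 is the carbonyl carbon, bonded to C3 and to the ring oxygen O6, and O6 joins back to C4. That closes a four-membered ring. The step on the page is `CC(C)(C)[C@@H:4]1[O:6][C:8](=O)[C:3]1(C)C>>CC(C)(C)[CH:4]=[C:3](C)C.O=[C:8]=[O:6]`. The step drawn here, read from left to right, is a loss of carbon dioxide from a beta-lactone ([2+2] cycloreversion to an alkene).

Set the two sides against each other and the bookkeeping is short. Two bonds break, C3-C8 and C4-O6, and they lie on opposite sides of the ring. No bond forms between atoms that were apart. C3-C4 rises to a double bond, which gives an alkene with the tert-butyl group at one end and the two methyl groups at the other. O6-C8 rises to a double bond as well, and C8 leaves with its two oxygens as carbon dioxide. Throughout this account, by bond order is meant the Wiberg bond order in the IAO basis.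

From the structures alone, one would expect the two breaking bonds to behave differently. The forecaster pictured both ring bonds going in one uneven movement. The forecaster reasoned that C4-O6 would be the weaker and more polar of the pair. Stretching it should put partial positive charge on C4 and negative charge on the carboxyl unit. The forecaster argued that this arrangement would cost far less than breaking C3-C8 first. That route would leave an unstabilized carbanion at C3. The tert-butyl group on C4 was thought to help by donating electron density into the developing cation. The two methyl groups on C3 were thought to stabilize the forming double bond. The forecaster concluded that C4-O6 would lead clearly, and it reasoned that C3-C8 would lag but would go in the same descent. A single transition state and one continuous stage should come of that. The transition state should sit near the midpoint of the change. At that point C4-O6 should be largely broken and C3-C8 only moderately stretched. The forecaster reasoned that both ring bonds would be partly broken at the saddle point, and it thought the alkyl groups should trim the cost of that.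

Now to what the calculation gives along the path. The level is B3LYP-D3(BJ)/def2-SVP in the gas phase and the energies are given in electronic energy, unless something else is named; a barrier is counted from the minimum at the reactant end of the path. The ring is the thing to watch, and the two bonds that break are the ones to measure. Inside the ring, 3% into the stretch of the path in which the bonds change, the electronic energy at B3LYP-D3(BJ)/def2-SVP in the gas phase stands at 9.9 kcal/mol above the minimum at the reactant end of the path; C3-C8 is 1.52 Å long (bond order 0.90), C4-O6 is 1.69 Å long (0.79).

Where on the path does the top of the climb come? The transition state comes at 54% of the stretch of the path in which the bonds change. The blind forecast that the transition state would be central holds: judged by how far the bond changes have come, the transition state is central. How high is that top? The calculation arrives at a barrier in electronic energy above the minimum at the reactant end of the path at B3LYP-D3(BJ)/def2-SVP in the gas phase that comes to 36.1 kcal/mol. Beside it stands a barrier in electronic energy above the minimum at the reactant end of the path at ωB97M-V/def2-TZVP//B3LYP-D3(BJ)/def2-SVP in the gas phase that comes to 40.8 kcal/mol. On the height of the climb, the blind forecast of 38.0 kcal/mol for the barrier in electronic energy above the minimum at the reactant end of the path at B3LYP-D3(BJ)/def2-SVP in the gas phase was 1.9 kcal/mol too high, which counts as a hit.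

What do the two ring bonds look like at the top? 54% into the stretch of the path in which the bonds change, the electronic energy at B3LYP-D3(BJ)/def2-SVP in the gas phase stands at 36.1 kcal/mol above the minimum at the reactant end of the path; C3-C8 is 1.78 Å long (bond order 0.55), C4-O6 is 2.18 Å long (0.18). Do they go as one, or one behind the other? Each bond has its own midway mark on the path. C4-O6 is half changed at 38% of the stretch of the path in which the bonds change, and C3-C8 is half changed at 59% of that stretch. At the transition state, C4-O6 is further along than C3-C8. Turning to the sequence, the blind forecast that C4-O6 would change before C3-C8 along the path holds: along the path C4-O6 changes before C3-C8. For the shape of the whole path, the forecast that the path would run in one stage holds: the path has a single stage.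

One more look at the two ring bonds remains, on the other side of the top. 95% into the stretch of the path in which the bonds change, the electronic energy at B3LYP-D3(BJ)/def2-SVP in the gas phase stands at 13.2 kcal/mol above the minimum at the reactant end of the path; C3-C8 is 2.24 Å long (bond order 0.10), C4-O6 is 2.41 Å long (0.02). At 95% of that stretch the path is not yet at its end: the energy there lies 25.8 kcal/mol above the minimum at the product end of the path. The step comes to a reaction energy of -12.6 kcal/mol in electronic energy between the minima at the two ends of the path at B3LYP-D3(BJ)/def2-SVP in the gas phase.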